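What could a forecaster see before any calculation? It had the drawing of the step, the level and the medium: `C/[N+:1]([CH2-:2])=[CH:3]/[C:5](C)=O.OC[C:7]#[CH:9]>>C[N:1]1[CH2:2][CH:9]=[C:7](CO)[C@@H:3]1[C:5](C)=O`. It had no energy, no length and no charge. The step drawn here, read from left to right, is a 1,3-dipolar cycloaddition of an azomethine ylide to an alkyne. Partner A is `[CH2-:2]/[N+:1](C)=[CH:3]\[C:5](C)=O`, which bears N1, C2, C3 and C5, and partner B is `[CH:9]#[C:7]CO`, which bears C7 and C9.

What can be read off the drawing? N1 carries a positive formal charge and C2 a negative one. C2 is a methylene end, and C3 bears the acetyl group through C5. C9 is the terminal carbon of the triple bond, and C7 bears the hydroxymethyl group. Two bonds form, C2-C9 and C3-C7. The product contains a five-membered ring with one nitrogen.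

The first thing to ask is how the two forming bonds might differ at the transition state. The forecaster reasoned that C2 should carry the nucleophilic character, while C3 should lose its charge into the acetyl group. It reasoned that C9 should be the open end of the triple bond. The forecaster concluded that C2-C9 should be the shorter forming bond and that C3-C7 should stay the longer one.

How high should the barrier be? The forecaster argued that the hydroxymethyl group should activate the triple bond only weakly. It reasoned that the acetyl group should make the delocalised charge of partner A costly to disturb. The forecaster judged that both effects should push the barrier up.

Where on the path should the saddle point lie? The forecaster reasoned that the step should be strongly exothermic, since two sigma bonds would form at the cost of one pi bond and the delocalisation of the ylide. It concluded that the transition state should come early, with long forming bonds.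

Turn now to the calculation. Is there any stop between the two ends of the path? The path runs in one stage, with a single imaginary frequency of 345i cm-1.

What does the geometry of the saddle point look like? The optimised structure has C2-C9 at 2.25 Å at the transition state. The forecast of 2.20 Å for C2-C9 came out 0.05 Å too short, which counts as a hit. The second forming bond stands with C3-C7 at 2.58 Å. The forecast of 2.45 Å for C3-C7 came out 0.13 Å too short, which counts as a hit. As a yardstick, the path ends with C2-C9 at 1.50 Å at the product end of the path and C3-C7 at 1.52 Å.

A length leaves open how much bonding exists, and a second measure is needed. Here by bond order is meant the Wiberg bond order in the IAO basis, by charge the IAO charge, at B3LYP-D3(BJ)/def2-SVP. The saddle point carries C2-C9 with a bond order of 0.30 at the transition state and C3-C7 with a bond order of 0.18. What of the bonds already present in the partners? The same structure has C7-C9 with a bond order of 2.57, C3-C5 with a bond order of 1.17 and C2-N1 with a bond order of 1.39. How far have the forming bonds come? C2-C9 has covered 29% of the way to its product bond order, and C3-C7 has covered 18% of the way to its product bond order. The two forming bonds have made 23% of their change in bond order on average. The blind forecast that the transition state would be early holds: the saddle point is early.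

How much charge moves between the partners on the way up? Partner A has given up 0.09 e of charge at the transition state, and partner B has taken up 0.09 e of charge at the transition state. Which orbital pair lies closer? The gap from the HOMO of partner B to the LUMO of partner A at B3LYP-D3(BJ)/def2-SVP, 6.2 eV, is larger than the gap from the HOMO of partner A to the LUMO of partner B at B3LYP-D3(BJ)/def2-SVP, 5.6 eV.

Energies come next, and their setting has to be fixed. The setting, unless another is named: electronic energy, ωB97M-V/def2-TZVP//B3LYP-D3(BJ)/def2-SVP, the gas phase, with a barrier measured from the complex of the two partners. What does it cost to bend each partner into its shape at the saddle point? The electronic distortion energy of partner A at B3LYP-D3(BJ)/def2-SVP in the gas phase, 8.3 kcal/mol, and that of partner B, 7.9 kcal/mol, are about the same. Against that cost stands an electronic interaction energy of -15.2 kcal/mol between the two distorted partners at the transition state at B3LYP-D3(BJ)/def2-SVP in the gas phase. For the step as a whole, the calculation arrives at a -67.1 kcal/mol reaction energy in electronic energy between the minima at the two ends of the path at ωB97M-V/def2-TZVP//B3LYP-D3(BJ)/def2-SVP in the gas phase.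

That leaves the height of the pass itself, and the question of how much it depends on the method. The barrier in electronic energy above the complex of the two partners in the gas phase, always with the saddle point and the minima on both sides as optimised at B3LYP-D3(BJ)/def2-SVP, comes to 8.5 kcal/mol at B3LYP-D3(BJ)/def2-SVP, 8.7 kcal/mol at M06-2X/6-31G(d), 6.8 kcal/mol at PBE0-D3(BJ)/def2-SVP, 7.4 kcal/mol at PBE0-D3(BJ)/def2-TZVP and 10.2 kcal/mol at ωB97M-V/def2-TZVP. The blind forecast of 15.0 kcal/mol for the barrier in electronic energy above the complex of the two partners at ωB97M-V/def2-TZVP//B3LYP-D3(BJ)/def2-SVP in the gas phase came out 4.8 kcal/mol too high.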